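What can be read off the two molecules before any calculation enters? The nitrone `C/[CH:6]=[N+:8](/C)[O-:3]` carries a methyl group and a hydrogen on C6, and a second methyl group on N8, which is bonded to O3. The alkyne `c1cc([C:9]#[CH:4])co1` has a hydrogen on C4 and a furyl ring on C9.

Which atom of the alkyne meets which atom of the nitrone? Two answers can be drawn. On the path named substituted carbon at carbon, `C/[CH:6]=[N+:8](/C)[O-:3].c1cc([C:9]#[CH:4])co1>>C[C@@H:6]1[N:8](C)[O:3][CH:4]=[C:9]1c1ccoc1`, C6-C9 and O3-C4 form. On the path named substituted carbon at oxygen, `C/[CH:6]=[N+:8](/C)[O-:3].c1cc([C:9]#[CH:4])co1>>C[C@@H:6]1[N:8](C)[O:3][C:9](c2ccoc2)=[CH:4]1`, C6-C4 and O3-C9 form. Each drawn product holds a five-membered ring, and in each C6-N8 drops to a single bond and C4-C9 drops from a triple to a double bond. The furyl ring ends up on the ring carbon bonded to C6 in the one product and on the ring carbon bonded to O3 in the other.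

What should the structures alone lead one to expect? The forecaster reasoned that the methyl group on C6 and the furyl ring on C9 should be kept apart in the forming ring. On the substituted carbon at carbon path they would stand on adjacent carbons, with the furyl ring leaning into the methyl group. The forecaster judged that the furyl ring would raise the filled pi level of the alkyne. It argued that the filled orbital of the alkyne would be largest on C4 and that the empty orbital of the nitrone would be largest on C6. The forecaster expected that the substituted carbon at oxygen path would have the lower barrier. The forecaster guessed a figure for the gap between the two barriers.

Energies are given in electronic energy at ωB97M-V/def2-TZVP//B3LYP-D3(BJ)/def2-SVP in the gas phase and a barrier is counted from the separated molecules, unless something else is named. The blind forecast that the substituted carbon at oxygen path would have the lower barrier holds: the barrier in electronic energy above the separated molecules at ωB97M-V/def2-TZVP//B3LYP-D3(BJ)/def2-SVP in the gas phase on the substituted carbon at carbon path, 15.4 kcal/mol, is higher than that on the substituted carbon at oxygen path, 12.9 kcal/mol. As for the size of the gap, the blind forecast of 2.5 kcal/mol for the gap by which the substituted carbon at oxygen path would lie below the other, both barriers taken in electronic energy above the separated molecules at ωB97M-V/def2-TZVP//B3LYP-D3(BJ)/def2-SVP in the gas phase, came out exactly right, which counts as a hit.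

Which path stands favoured among those computed, and by what margin? The substituted carbon at oxygen path is favoured over the substituted carbon at carbon path, of the paths computed, and the barrier in electronic energy above the separated molecules at ωB97M-V/def2-TZVP//B3LYP-D3(BJ)/def2-SVP in the gas phase of the substituted carbon at carbon path lies 2.5 kcal/mol above that of the substituted carbon at oxygen path.

What has to be checked next? Two things: the products, and the level used for the geometries. For the products, the reaction energy in electronic energy between the separate, relaxed molecules of the two sides at ωB97M-V/def2-TZVP//B3LYP-D3(BJ)/def2-SVP in the gas phase on the substituted carbon at carbon path, -48.3 kcal/mol, is higher than that on the substituted carbon at oxygen path, -50.1 kcal/mol. For the geometry's own level, the barrier in electronic energy above the separated molecules at B3LYP-D3(BJ)/def2-SVP in the gas phase on the substituted carbon at oxygen path, 7.4 kcal/mol, is lower than that on the substituted carbon at carbon path, 10.5 kcal/mol.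

Now the transition states, where the reacting atoms form a ring of five atoms. By bond order is meant the Wiberg bond order in the IAO basis, by charge the IAO charge, at B3LYP-D3(BJ)/def2-SVP. How far has each path come at that point? The transition state is early in both paths. The two paths are about the same in the mean share of their change in bond order that the two forming bonds have made and the charge on C6, all at the transition state.

What, then, differs between the two? One question concerns how evenly the two new bonds form. The synchronicity at the transition state of the substituted carbon at oxygen path, 0.85, is smaller than that at the transition state of the substituted carbon at carbon path, 0.99. On the first of the two drawn paths, O3-C4 and C6-C9 are about equally far along at the transition state of the substituted carbon at carbon path.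

That leaves O3, which carries the formal negative charge as drawn. At the saddle points, the charge on O3 at the transition state of the substituted carbon at oxygen path, -0.46 e, is more negative than that at the transition state of the substituted carbon at carbon path, -0.42 e.

Does the charge on O3 go along with the barrier in this pair?

In this pair the lower barrier in electronic energy above the separated molecules at ωB97M-V/def2-TZVP//B3LYP-D3(BJ)/def2-SVP in the gas phase goes with the more negative charge on O3 at the transition state.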